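Look at the reactant `O[C@H:4]([C:8]#[CH:6])[CH:1]=[O:2]` before anything else. What sits on the reacting atoms? C4 carries a hydroxyl group, the formyl group built on C1, and the ethynyl group made of C8 and C6. C1 bears the hydrogen H1 and the double bond to O2. C6 is the terminal carbon of the triple bond. Now set the products beside it: `[O+:2]#[C-:1]` and `O[CH:4]=[C:8]=[CH2:6]`. Which bonds have to change? C6-H1 forms, C1-H1 breaks and C4-C1 breaks. In the drawn structures C8-C6 drops to a double bond, C4-C8 rises to a double bond and C1-O2 rises to a triple bond. The reacting atoms H1, C1, C4, C8 and C6 make a ring of five atoms at the transition state.

What would you expect from the structures alone? A forecaster who saw no number pictured a compact ring with the hydrogen bent between its two carbons, and it reasoned that such a ring should be costly. The forecaster argued that the gain from the new multiple bonds of the products should keep the barrier below that of a plain homolysis. The forecaster thought that the hydroxyl group on C4 would help as C4-C1 lengthens. The forecaster reasoned that the rupture of C4-C1 should be what leaves the electron pair on C1, so it expected C4-C1 to be long and C1-H1 to be stretched only moderately. The forecaster concluded that C4-C1 would be further along than C1-H1 at the saddle point.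

The energies at B97-D3/def2-mSVP are electronic energies in the gas phase, each side as the set optimised it, the molecules of a side together as one complex: the energies and the saddle point come from the data set of Grambow, Pattanaik and Green, which checked that the motion of the imaginary mode fits the bonds that change and reports no path followed down from the saddle point. Ours, at B3LYP-D3(BJ)/def2-SVP on the set's geometries, are the bond orders (Wiberg, IAO basis), the IAO charges and any energy named at that level.

How long are the three bonds at the saddle point? The optimised structure has 1.52 Å for C6-H1 and 1.31 Å for C1-H1 and 2.03 Å for C4-C1 at the transition state. For scale, you can set beside them C1-H1 measuring 1.11 Å in the reactant and C4-C1 measuring 1.54 Å. On the bond to hydrogen that breaks: the blind forecast of 1.35 Å for C1-H1 at the transition state came out 0.04 Å too long, which counts as a hit. The forecast of 2.05 Å for C4-C1 came out 0.02 Å too long, which counts as a hit.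

How far has each bond come? In terms of bond order, C6-H1 has made 33% of its change in bond order, and C1-H1 has made 35% of its change in bond order. For the two bonds to H1, C1-H1 and C6-H1 are about equally far along at the transition state. The carbon-carbon bond has its own share: C4-C1 has made 51% of its change in bond order at the transition state. Turning to that bond and C1-H1 as a pair: the blind forecast that C4-C1 would be further along than C1-H1 at the transition state has the numbers leaning in its favour: they put C4-C1 ahead, though not by enough on every measure for a firm call. Which side does the saddle point look like? The transition state is early.

How high is the climb? The calculation finds a 33.2 kcal/mol barrier above the reactant. As for the height: the blind forecast of 47.0 kcal/mol for the barrier came out 13.8 kcal/mol too high. Comparing the two sides yields a reaction energy that comes to -6.7 kcal/mol. For the way back you have a reverse barrier above the products' complex that comes to 39.8 kcal/mol. A second calculation, at the more reliable ωB97M-V/def2-TZVP//B3LYP-D3(BJ)/def2-SVP, gives this step a forward barrier of 45.7 kcal/mol.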